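Which bonds are made and which change in the step `C/[CH:1]=[CH:4]/[CH:6]=[CH2:9].COC[C:2](C)=[S:3]>>COC[C@@:2]1(C)[CH2:9][CH:6]=[CH:4][C@@H:1](C)[S:3]1`, and what sits at the reacting atoms?

The step drawn here, read from left to right, is a hetero-Diels-Alder reaction of a diene with a thiocarbonyl compound.

C9-C2 and C1-S3 are the two bonds to be made. The double bonds C9-C6, C4-C1 and C2-S3 each drop to a single bond, and C6-C4 rises to a double bond. The diene is an open chain: C1 and C4 share one double bond, C6 and C9 share the other, and a single bond joins C4 to C6. C1 carries a methyl group and one hydrogen, and C9 is a methylene end. The thiocarbonyl compound has its carbon, C2, doubly bonded to the sulfur S3, and C2 also carries a methyl group and a methoxymethyl group. The methylene end of the diene meets the carbon of the partner, and the methyl-bearing end meets the sulfur. At the saddle point the reacting atoms form a ring of six atoms, and its shape is endo, with methoxymethyl as the reference group. The product holds a new six-membered ring containing sulfur. In it, C2 bears S3, C9, the methyl group and the methoxymethyl group, and C1 bears S3, C4, the methyl group and one hydrogen.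

One level throughout, B3LYP-D3(BJ)/def2-SVP, geometries and harmonic frequencies included; 298.15 K, ideal gases at 1 atm each; in this class two molecules meet at the saddle point; each barrier is taken from the separated molecules. A free energy of activation holds more than the electronic barrier: the changes in zero-point energy and thermal enthalpy, and the entropy change times minus the temperature. A correction of +15.4 kcal/mol leads from this step's barrier of 3.9 kcal/mol in electronic energy to 19.3 kcal/mol in free energy. +14.3 kcal/mol is the entropy term by itself: where two molecules moved and turned freely, one unit does so at the saddle point, and the rest has become vibration. 148 steps counted for the class: a median correction of +14.7 kcal/mol, four in five between +13.8 kcal/mol and +15.8 kcal/mol; this step's correction lies inside that range. The class's lesson for a further step: electronic barrier plus 14.7 kcal/mol for the barrier in free energy; a margin of 1.1 kcal/mol covered at least four in five counted steps. On this step the rule predicts 18.6 kcal/mol, the calculation finds 19.3 kcal/mol, 0.7 kcal/mol away, inside the margin.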